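Ahead of any number, what do the structures themselves say? The reaction as drawn is `C[C:2]#[N+:8][CH2-:5].O=[N+]([O-])c1ccc([C:9]#[CH:6])cc1>>C[C:2]1=[N:8][CH2:5][C:9](c2ccc([N+](=O)[O-])cc2)=[CH:6]1`. In `[CH2-:5][N+:8]#[C:2]C`, N8 stands between C2, which carries a methyl group, and C5, a methylene end. In the alkyne, C6 carries a hydrogen and C9 carries the 4-nitrophenyl group. C2-C6 forms and C5-C9 forms. The product as drawn holds a five-membered ring. The second member starts from `[CH:6]#[C:9]c1cccs1`. Here the 2-thienyl group takes the place of the 4-nitrophenyl group, and the rest of the drawing stays as it was. The change sits directly on C9, an atom that gains a bond.

What should such a change do to the barrier? The forecaster reasoned that the barrier would fall as the alkyne became a better electron acceptor. It expected the 4-nitrophenyl group to lower the empty orbital of the alkyne and to stabilize negative charge building on C9. The 2-thienyl group was expected to raise that acceptor level and to stabilize such charge less well. The forecaster concluded that the 4-nitrophenyl member would have the lower barrier. It reasoned that a para effect would be attenuated through the phenyl ring, and it guessed a figure for the gap.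

Unless something else is named, an energy here is an electronic energy at ωB97M-V/def2-TZVP on geometries from B3LYP-D3(BJ)/def2-SVP in the gas phase and a barrier is counted from the separated molecules. Concerning the ordering of the two barriers, the blind forecast that the 4-nitrophenyl member would have the lower barrier holds: the barrier in electronic energy above the separated molecules at ωB97M-V/def2-TZVP//B3LYP-D3(BJ)/def2-SVP in the gas phase for the 4-nitrophenyl member, 5.8 kcal/mol, is lower than that for the 2-thienyl member, 8.2 kcal/mol. The blind forecast of 2.5 kcal/mol for the gap by which the 4-nitrophenyl member would lie below the other, both barriers taken in electronic energy above the separated molecules at ωB97M-V/def2-TZVP//B3LYP-D3(BJ)/def2-SVP in the gas phase, came out 0.1 kcal/mol too large, which counts as a hit. Set side by side, the barrier in electronic energy above the separated molecules at ωB97M-V/def2-TZVP//B3LYP-D3(BJ)/def2-SVP in the gas phase of the 2-thienyl member lies 2.4 kcal/mol above that of the 4-nitrophenyl member.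

A difference in barrier leaves open what the two transition states look like. That has to be asked separately. The bond orders are of Wiberg's kind, in the IAO basis and the charges are IAO charges, at B3LYP-D3(BJ)/def2-SVP. The group stands on C9. The bond to ask about is C5-C9, and then C2-C6. How far has each come in the two members, and what charge sits on the four reacting carbons? The transition state is early in both members, and the two members are about the same in the mean share of their change in bond order that the two forming bonds have made, the charge on C2, the charge on C5, the charge on C6 and the charge on C9, all at the transition state.

Is there anything left that tells the two apart? One quantity remains to be checked: how evenly the two forming bonds change. In the computed structures, the synchronicity at the transition state of the 2-thienyl member, 0.84, is larger than that at the transition state of the 4-nitrophenyl member, 0.68.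

Where does each step end, and does the end differ between the members? The reaction energy in electronic energy between the separate, relaxed molecules of the two sides at ωB97M-V/def2-TZVP//B3LYP-D3(BJ)/def2-SVP in the gas phase for the 4-nitrophenyl member, -98.0 kcal/mol, and that for the 2-thienyl member, -98.8 kcal/mol, are about the same.

One doubt remains: how far do the barriers hang on the method used? The barrier in electronic energy above the separated molecules at B3LYP-D3(BJ)/def2-SVP in the gas phase for the 2-thienyl member, 4.7 kcal/mol, is higher than that for the 4-nitrophenyl member, 1.1 kcal/mol.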